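What happens to this bicyclic molecule on the way to its products, and how high is the climb?

Let us begin with the step as drawn: `C[C@H]1[C@H](Cl)[C@H:4]2[CH:2]=[CH:5][C@@H:1]1[C:3](=O)[O:8]2>>O=[C:3]=[O:8].C[C@H]1[C@H](Cl)[CH:4]=[CH:2][CH:5]=[CH:1]1`. C4 carries O8 and stands next to the carbon that bears the chlorine. C1 carries C3 and stands next to the carbon that bears the methyl group. C3 is a carbonyl carbon joined to O8, so C3 and O8 form a bridge between C1 and C4. On the other side of the molecule, C1 and C4 are linked through C5 and C2, with a double bond between those two. The ring of six carbons on the left of the arrow remains on the right.

Reading across the arrow, C1-C3 breaks and C4-O8 breaks. C5-C2 drops to a single bond, while C2-C4 and C1-C5 each rise to a double bond. O8-C3 rises to a double bond as well, and C3 leaves as carbon dioxide.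

The step drawn here, read from left to right, is a retro-Diels-Alder loss of carbon dioxide from the bicyclic adduct of a 2-pyrone and an alkene.

What might one predict from these structures alone? The forecaster reasoned that both breaking bonds must stretch appreciably before the new double bonds could develop, and that the transition state would be central. The forecaster thought that C4-O8 would be the weaker bond and would lengthen first. It reasoned that O8 could tolerate partial negative charge. The forecaster expected one stage through a single transition state, with no intermediate. The forecaster assumed that moderate heating would be enough to expel carbon dioxide from such a bridge, and it inferred a figure for the barrier from that.

Now we follow the path itself. What follows is electronic energy at B3LYP-D3(BJ)/def2-SVP in the gas phase, with each barrier counted from the minimum at the reactant end of the path, wherever nothing else is named. Charges are IAO charges and bond orders are Wiberg bond orders in the IAO basis.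

Where does the transition state lie? The transition state is reached at 52% of the stretch of the path in which the bonds change. Look there at C1-C3 and C4-O8: 52% of the way along the stretch of the path in which the bonds change, the electronic energy at B3LYP-D3(BJ)/def2-SVP in the gas phase lies 34.0 kcal/mol above the minimum at the reactant end of the path; C1-C3 measures 1.81 Å (bond order 0.57), C4-O8 measures 2.16 Å (0.28). The blind forecast that the transition state would be central holds: judged by how far the bond changes have come at the transition state, 55% on average (under 40% early, over 60% late), the transition state is central; the per cent of the stretch says where it lies on the way, which is another measure.

For the height of the climb, the calculation has a 41.0 kcal/mol barrier above the minimum at the reactant end of the path, in electronic energy at ωB97M-V/def2-TZVP//B3LYP-D3(BJ)/def2-SVP in the gas phase. Beside it stands a 34.0 kcal/mol barrier above the minimum at the reactant end of the path, in electronic energy at B3LYP-D3(BJ)/def2-SVP in the gas phase. The blind forecast of 32.0 kcal/mol for the barrier in electronic energy above the minimum at the reactant end of the path at B3LYP-D3(BJ)/def2-SVP in the gas phase lies 2.0 kcal/mol under the calculated value and counts as a hit.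

Do the two bonds change together or one after the other? The blind forecast that C4-O8 would change before C1-C3 along the path holds: along the path C4-O8 changes before C1-C3. C4-O8 is half changed at 40% of the stretch of the path in which the bonds change, and C1-C3 is half changed at 58% of that stretch. As to the shape of the energy profile, the blind forecast that the path would run in one stage holds: the path has a single stage.

Then keep C1-C3 and C4-O8 in view: 97% of the way along the stretch of the path in which the bonds change, the electronic energy at B3LYP-D3(BJ)/def2-SVP in the gas phase lies 13.4 kcal/mol above the minimum at the reactant end of the path; C1-C3 measures 2.35 Å (bond order 0.08), C4-O8 measures 2.45 Å (0.02). The point at 97% of that stretch is not the path's end: its energy stands 25.1 kcal/mol above the minimum at the product end of the path. The whole step has a reaction energy of -11.7 kcal/mol between the minima at the two ends of the path, in electronic energy at B3LYP-D3(BJ)/def2-SVP in the gas phase.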